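What the forecaster could see in this case was the drawn step, `CC(C)(C)c1cccc[c:8]1[N+:6]#[C-:5]>>CC(C)(C)c1cccc[c:8]1[C:5]#[N:6]`, together with the bonds that change, the level, the medium and what was asked; what it could not see was any number from the calculation. As drawn, from left to right, this step is a rearrangement of an isocyanide to a nitrile.

Read from the drawing, C8 is a member of a ring of six carbon atoms. On the left of the arrow it is bound to N6, which carries a formal positive charge, and N6 is triply bonded to C5, which carries a formal negative charge. On the right of the arrow C8 is bound to C5, C5 is triply bonded to N6, and no formal charges remain. The neighbouring ring carbon bears a tert-butyl group on both sides of the arrow. C8-C5 forms and C8-N6 breaks, while the triple bond between C5 and N6 is drawn on both sides.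

The forecaster pictured C8 sliding from one end of the carbon-nitrogen unit to the other. It expected a roughly triangular transition state, with C8 bridged more or less symmetrically between C5 and N6. It reasoned that the strongly bound unit must be tilted sideways while C8 keeps only partial bonding to both ends, and that this would cost energy. It thought that the pi system of the aryl group could interact with the in-plane orbitals of that unit, and that this would help the bridging. The tert-butyl group was thought to take no electronic part, and it was expected to change nothing qualitative. Both partial bonds were expected to be long and similar. The forecaster argued that C8-C5 should be slightly longer than C8-N6 because carbon is larger than nitrogen. The transition state was expected to sit in the middle of the migration, near neither end.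

Turning to the calculation, what follows is electronic energy at M06-2X/def2-TZVP on geometries from B3LYP-D3(BJ)/def2-SVP in the gas phase wherever nothing else is named, with each barrier counted from the reactant at its lowest located minimum. The step as a whole comes with a -20.0 kcal/mol reaction energy in electronic energy between the separate, relaxed molecules of the two sides at M06-2X/def2-TZVP//B3LYP-D3(BJ)/def2-SVP in the gas phase. How high is the climb on the way there? Keeping the structures of the saddle point and of the minima on both sides as B3LYP-D3(BJ)/def2-SVP gave them, the barrier in electronic energy above the reactant at its lowest located minimum in the gas phase is 43.1 kcal/mol at B3LYP-D3(BJ)/def2-SVP, 42.0 kcal/mol at PBE0-D3(BJ)/def2-SVP, 38.4 kcal/mol at ωB97M-V/def2-TZVP, 40.2 kcal/mol at ωB97X-D/def2-TZVP and 39.6 kcal/mol at M06-2X/def2-TZVP. The blind forecast of 34.0 kcal/mol for the barrier in electronic energy above the reactant at its lowest located minimum at M06-2X/def2-TZVP//B3LYP-D3(BJ)/def2-SVP in the gas phase came out 5.6 kcal/mol too low.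

The continuum models of the two solvents are the next question. In the computed comparison, going from the gas phase to a conductor-like polarizable continuum model of acetonitrile at B3LYP-D3(BJ)/def2-SVP, in electronic energy, moves the barrier, counted from the reactant at its lowest located minimum, by 0.3 kcal/mol, which counts as about the same. Likewise, going from the gas phase to the SMD (solvation model based on density) continuum model of acetonitrile at B3LYP-D3(BJ)/def2-SVP, in electronic energy, moves the barrier, counted from the reactant at its lowest located minimum, by 0.1 kcal/mol, which counts as about the same. For the second solvent, going from the gas phase to a conductor-like polarizable continuum model of toluene at B3LYP-D3(BJ)/def2-SVP, in electronic energy, moves the barrier, counted from the reactant at its lowest located minimum, by 0.2 kcal/mol, which counts as about the same. Alongside it, going from the gas phase to the SMD (solvation model based on density) continuum model of toluene at B3LYP-D3(BJ)/def2-SVP, in electronic energy, moves the barrier, counted from the reactant at its lowest located minimum, by 0.0 kcal/mol, which counts as about the same.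

What remains is the geometry of the two changing bonds. The computed structure has C8-C5 measuring 1.65 Å at the transition state. The forecast of 1.86 Å for C8-C5 came out 0.21 Å too long. At the other bond, the calculation has C8-N6 measuring 1.39 Å at the reactant end of the path and then C8-N6 measuring 1.79 Å at the transition state. The forecast of 1.80 Å for C8-N6 came out 0.01 Å too long, which counts as a hit.

How far have these two bonds come along the path? For this question, bond orders are Wiberg bond orders in the IAO basis and charges are IAO charges, at B3LYP-D3(BJ)/def2-SVP. The forming bond appears as C8-C5 with a bond order of 0.68 at the transition state, and the breaking bond as C8-N6 with a bond order of 0.45. C8-C5 stands at 61% of its change in bond order, and C8-N6 stands at 59% of its change in bond order. On average the two forming and breaking bonds stand at 60% of their change in bond order. The blind forecast that the transition state would be central does not hold: the transition state is late.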